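Look at what the forecaster had in front of it: the drawn structures, the list of bonds that change, and the question asked. It saw no number of the calculation. Here is the reaction as it saw it: `C[CH2:9][N:6](N)[CH:7]=O>>C/[CH:9]=[N:6]\N.O=[CH2:7]`.

Read the left side with me. N6 carries three groups: an ethyl group, an amino group and a formyl group. C9 is the ethyl carbon bound to N6, and H9 is one of its hydrogens. C7 is the formyl carbon. On the right you have two molecules: formaldehyde, which holds C7 and H9, and a second molecule that keeps N6 and its amino group. What must happen? The C7-H9 bond forms, the C9-H9 bond breaks, the N6-C7 bond breaks, and C9-N6 rises to a double bond. The four atoms C9, N6, C7 and H9 make up the ring of the transition state.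

How would you reason from here? The forecaster pictured H9 crossing from C9 to C7 as a hydride. It reasoned that the migrating hydrogen would suffer from poor orbital alignment in so small a ring. The forecaster judged that the amino group and the methyl group would help a little. It expected the loss of the amide character of the reactant to add to the cost. From these items the forecaster arrived at a figure for the barrier.

And the look of the transition state? The forecaster reasoned that a strong amide bond would be traded for weaker bonds, and it concluded that the step would be uphill. It argued that the transition state should then resemble the products more than the reactant. The forecaster expected H9 to be well across and the bond from N6 to C7 to be well on its way to rupture. It concluded that the transition state would be late along the path.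

Now to the calculation. You need one convention before any energy: unless something else is named, an energy here is an electronic energy at ωB97M-V/def2-TZVP on geometries from B3LYP-D3(BJ)/def2-SVP in the gas phase, and a barrier is counted from the minimum at the reactant end of the path.

How high is the climb? The calculation arrives at a barrier in electronic energy above the minimum at the reactant end of the path at ωB97M-V/def2-TZVP//B3LYP-D3(BJ)/def2-SVP in the gas phase that comes to 82.0 kcal/mol. The blind forecast of 72.0 kcal/mol for the barrier in electronic energy above the minimum at the reactant end of the path at ωB97M-V/def2-TZVP//B3LYP-D3(BJ)/def2-SVP in the gas phase lies 10.0 kcal/mol under the calculated value. And the energy between the two ends? The path closes with a reaction energy of 32.2 kcal/mol in electronic energy between the minima at the two ends of the path at ωB97M-V/def2-TZVP//B3LYP-D3(BJ)/def2-SVP in the gas phase. As for its form, the path has a single stage.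

Turn to the geometry, starting with the hydrogen on its way off C9. The optimised path spans C9-H9 at 1.10 Å at the reactant end of the path and C9-H9 at 1.51 Å at the transition state. The forecast of 1.40 Å for C9-H9 is 0.11 Å shorter than the calculated value. Next, the bond to the formyl carbon: the computed path spans N6-C7 at 1.36 Å at the reactant end of the path and N6-C7 at 1.75 Å at the transition state. The forecast of 1.95 Å for N6-C7 is 0.20 Å longer than the calculated value. What about the hydrogen on arrival at C7? Here you find C7-H9 at 1.27 Å, and then C7-H9 at 1.12 Å at the product end of the path.

Two more terms need fixing: by bond order is meant the Wiberg bond order in the IAO basis, by charge the IAO charge, at B3LYP-D3(BJ)/def2-SVP. The two bonds to hydrogen show a bond order of 0.55 for C7-H9 at the transition state and a bond order of 0.29 for C9-H9. The two bonds between heavy atoms show a bond order of 0.58 for N6-C7 and a bond order of 1.16 for C9-N6. Now look at the atoms of the ring. C9 carries -0.12 e on C9 at the reactant end of the path, then 0.10 e on C9 at the transition state. N6 carries -0.09 e on N6 at the reactant end of the path, then -0.26 e on N6 at the transition state.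

How far has each bond come? C7-H9 has made 60% of its change in bond order, C9-H9 has made 69% of its change in bond order, and N6-C7 has made 53% of its change in bond order. The three forming and breaking bonds have made 61% of their change in bond order on average, with a synchronicity of 0.93 at the transition state. Along the path C9-H9 and N6-C7 change together. The blind forecast that the transition state would be late holds: this is a late transition state.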